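Let us see what sits on the reacting atoms in `C/[N+:6]([O-:8])=[CH:4]/c1ccccc1Cl.c1coc([C:1]#[CH:3])n1>>C[N:6]1[O:8][CH:3]=[C:1](c2ncco2)[C@@H:4]1c1ccccc1Cl`. On the left, C4 carries a hydrogen and a benzene ring with a chlorine next to the point of attachment, and a double bond joins C4 to N6. N6 carries a methyl group and O8, and as drawn N6 has a formal positive charge and O8 a formal negative one. Also on the left, C1 carries an oxazole ring, attached through the ring carbon that stands between the ring's oxygen and nitrogen, and a triple bond joins C1 to C3, which carries a hydrogen.

As drawn, from left to right, this step is a 1,3-dipolar cycloaddition of a nitrone to an alkyne.

Comparing the two sides of the board, we see that two bonds form, C4-C1 and O8-C3. C4-N6 drops to a single bond. C1 and C3, joined by a triple bond on the left, are joined by a double bond on the right. On the right we also read a ring of five atoms: N6, O8, C3, C1 and C4. The oxazole ring stays on C1, and C3 carries its hydrogen and now binds O8.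

We now walk the path from the reactant end to the product end, and two conventions go on the board. What follows is electronic energy at B3LYP-D3(BJ)/def2-SVP in the gas phase, with each barrier counted from the complex of the two partners, wherever nothing else is named. Alongside it, by bond order is meant the Wiberg bond order in the IAO basis, by charge the IAO charge.

For the atom pairs C4 with C1 and O8 with C3, the point at 2% of the stretch of the path in which the bonds change has an electronic energy at B3LYP-D3(BJ)/def2-SVP in the gas phase of 8.3 kcal/mol above the complex of the two partners, with 2.76 Å for C4-C1 (bond order 0.04), 2.35 Å for O8-C3 (0.09).

Where, on the way to C4-C1 and O8-C3, does the transition state lie? The transition state lies at 38% of the stretch of the path in which the bonds change.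

How high is the climb to the saddle point at which C4-C1 and O8-C3 form? The calculation finds a barrier that comes to 18.0 kcal/mol above the complex of the two partners, in electronic energy at B3LYP-D3(BJ)/def2-SVP in the gas phase. Beside it stands a barrier that comes to 19.7 kcal/mol above the complex of the two partners, in electronic energy at ωB97M-V/def2-TZVP//B3LYP-D3(BJ)/def2-SVP in the gas phase.

How far have the bond changes at C4, C1, O8 and C3 come at the transition state? Judged by how far the bond changes have come at the transition state, 33% on average (under 40% early, over 60% late), the transition state is early; the per cent of the stretch says where it lies on the way, which is another measure. The path runs in one stage.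

Back on C4-C1 and O8-C3, we find that the point at 50% of the stretch of the path in which the bonds change has an electronic energy at B3LYP-D3(BJ)/def2-SVP in the gas phase of 14.7 kcal/mol above the complex of the two partners, with 2.20 Å for C4-C1 (bond order 0.41), 1.73 Å for O8-C3 (0.66).

The point at 50% of that stretch is not the path's end: its energy stands 53.6 kcal/mol above the minimum at the product end of the path. The step comes out with a reaction energy that comes to -38.9 kcal/mol between the minima at the two ends of the path, in electronic energy at B3LYP-D3(BJ)/def2-SVP in the gas phase.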